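The bonds that have to be made and broken in this step can be read from the labelled reaction `COC(=O)[N-:8][N+:2](C)=[CH2:7].Br[C:1]#[CH:3]>>COC(=O)[N:8]1[N:2](C)[CH2:7][CH:3]=[C:1]1Br`. As drawn, from left to right, this step is a 1,3-dipolar cycloaddition of an azomethine imine to an alkyne. Two new bonds have to be made, C7-C3 and N8-C1, and no bond has to be broken outright: C7-N2 drops to a single bond, and C3-C1, a triple bond in the alkyne, drops to a double bond.

The azomethine imine `COC(=O)[N-:8][N+:2](C)=[CH2:7]` is an open chain of three reacting atoms, C7, N2 and N8. The central N2 bears the formal positive charge and a methyl group, and it is double-bonded to C7, a methylene end with two hydrogens. At the other end of the chain, N8 bears the formal negative charge and the methoxycarbonyl group, attached through its carbonyl carbon. The alkyne `Br[C:1]#[CH:3]` is bromoacetylene: C1 bears the bromine and C3 bears a hydrogen. The two ends of each partner differ, so two pairings can be drawn. The pairing in this step joins the methylene end C7 to the hydrogen-bearing C3, and N8 to the bromine-bearing C1.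

The product `COC(=O)[N:8]1[C:1](Br)=[CH:3][CH2:7][N:2]1C` holds a new five-membered ring with two neighbouring nitrogens. In it, C1 bears the bromine, N8 and a double bond to C3, while C7 is now a methylene link between N2 and C3. N2 bears its methyl group and N8 its methoxycarbonyl group, and neither nitrogen carries a formal charge.

The geometries come from B3LYP-D3(BJ)/def2-SVP; the barriers, electronic energies in the gas phase, count from the separated molecules. Between B3LYP-D3(BJ)/def2-SVP and ωB97M-V/def2-TZVP this step's barrier moves by +4.4 kcal/mol: from 5.1 kcal/mol to 9.5 kcal/mol. Of its class 53 steps are computed alike: for them that move has a median of +4.9 kcal/mol, and eight of ten lie between +4.2 kcal/mol and +6.0 kcal/mol: this step lies inside that span. The barrier at B3LYP-D3(BJ)/def2-SVP with the class's median added came within 1.1 kcal/mol of the barrier at ωB97M-V/def2-TZVP in eight of ten or more of these steps: allow for as much on a next step of the class. This step's own sum, 10.0 kcal/mol, misses its barrier at ωB97M-V/def2-TZVP by 0.5 kcal/mol: within the allowance; taken as it is, the barrier at B3LYP-D3(BJ)/def2-SVP misses that at ωB97M-V/def2-TZVP by 4.4 kcal/mol; this step is one of the 53 steps counted.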